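Here is the step as drawn, and I want you to read it slowly: `CC(C)[c:11]1cc[c:8]([O:9][CH2:1][CH:6]=[CH2:10])[cH:4][cH:5]1>>CC(C)[C:11]1=[CH:5][C@@H:4]([CH2:10][CH:6]=[CH2:1])[C:8](=[O:9])C=C1`. Start on the left. The ring carbon C8 carries O9, and O9 carries a chain of three carbons, C1, C6 and C10, with the double bond between C6 and C10. Right beside C8 stands C4, a ring carbon with one hydrogen. Across the ring from C8 you find C11 with its isopropyl group. Now go to the right side. C4 carries the chain through C10, O9 is a carbonyl oxygen on C8, and the chain's double bond joins C1 and C6. So C4-C10 forms and O9-C1 breaks.

The step drawn here, read from left to right, is a Claisen-type [3,3]-sigmatropic rearrangement of an allyl vinyl or allyl aryl ether, sulfide or amine. The transition state on this path is a boat, with the six atoms of the ring in which the bonds form and break lying roughly as in the boat form of cyclohexane.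

What could you expect from the structures alone? The forecaster pictured the allyl chain lying over the ring in the boat and expected repulsion from C10 and C6. The forecaster expected the boat path to cost more than a chair path. The forecaster reasoned that the ring would pay for losing its aromatic character, and it judged the barrier from that cost and the cost of the boat. The forecaster reasoned that breaking O9-C1 would weaken the ether and leave the ring intact, whereas forming C4-C10 would take away its aromatic character. The forecaster concluded that O9-C1 would run ahead of C4-C10. Both bond changes were expected in a single event with one saddle, so the path should run in one stage. The forecaster judged the loss of aromatic character to be the costly part, and it concluded that the transition state would be late.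

Now to the path itself. The level is B3LYP-D3(BJ)/def2-SVP in the gas phase, the energies are given in electronic energy and a barrier is counted from the minimum at the reactant end of the path, unless something else is named. By bond order is meant the Wiberg bond order in the IAO basis. Take C4-C10 and O9-C1. 50% of the way along the stretch of the path in which the bonds change, the electronic energy at B3LYP-D3(BJ)/def2-SVP in the gas phase lies 37.2 kcal/mol above the minimum at the reactant end of the path; C4-C10 measures 2.33 Å (bond order 0.29), O9-C1 measures 2.16 Å (0.29).

Where does the transition state lie? The transition state comes at 54% of the stretch of the path in which the bonds change. The blind forecast that the transition state would be late does not hold: the two forming and breaking bonds have made 55% of their change in bond order at the transition state, on average: by that measure (under 40% early, over 60% late) it is central; where it lies on the way, in per cent of the stretch, is another measure.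

How high is the barrier? The calculation gives a barrier that comes to 44.4 kcal/mol above the minimum at the reactant end of the path, in electronic energy at ωB97M-V/def2-TZVP//B3LYP-D3(BJ)/def2-SVP in the gas phase. Beside it stands a barrier that comes to 37.3 kcal/mol above the minimum at the reactant end of the path, in electronic energy at B3LYP-D3(BJ)/def2-SVP in the gas phase. The blind forecast of 36.0 kcal/mol for the barrier in electronic energy above the minimum at the reactant end of the path at B3LYP-D3(BJ)/def2-SVP in the gas phase lies 1.3 kcal/mol under the calculated value and counts as a hit.

Do C4-C10 and O9-C1 change together or one after the other? The blind forecast that O9-C1 would change before C4-C10 along the path holds: along the path C4-C10 lags behind O9-C1. O9-C1 is half changed at 36% of the stretch of the path in which the bonds change, and C4-C10 is half changed at 65% of that stretch. As for the course of the path, the blind forecast that the path would run in one stage holds: along the path the bonds change in one stage.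

Then take C4-C10 and O9-C1 once more. 97% of the way along the stretch of the path in which the bonds change, the electronic energy at B3LYP-D3(BJ)/def2-SVP in the gas phase lies 23.6 kcal/mol above the minimum at the reactant end of the path; C4-C10 measures 1.70 Å (bond order 0.85), O9-C1 measures 2.55 Å (0.03). From the point at 97% of that stretch the energy has 12.6 kcal/mol yet to fall to the minimum at the product end of the path. Overall the step has an 11.0 kcal/mol reaction energy between the minima at the two ends of the path, in electronic energy at B3LYP-D3(BJ)/def2-SVP in the gas phase.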